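Look first at what sits on the reacting atoms. In `c1ccc([C:3]#[N+:2][CH2-:5])cc1` a phenyl group stands on C3, C3 is triply bonded to N2, and N2 carries the methylene end C5. As drawn, N2 has a formal positive charge and C5 a formal negative one. In `COC[N:1]=[CH2:9]` C9 is a methylene end, doubly bonded to N1, and N1 bears the methoxymethyl group.

Now write the whole step out: `c1ccc([C:3]#[N+:2][CH2-:5])cc1.COC[N:1]=[CH2:9]>>COC[N:1]1[CH2:5][N:2]=[C:3](c2ccccc2)[CH2:9]1`. Which bonds are new? Two bonds form, C3-C9 and C5-N1. C9-N1 drops to a single bond, and C3-N2 drops from a triple to a double bond. The product holds a five-membered ring, with the phenyl group on one ring carbon and the methoxymethyl group on the ring's outer nitrogen position.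

The step drawn here, read from left to right, is a 1,3-dipolar cycloaddition of a nitrile ylide to an imine.

Two questions are open for you. How high is the saddle point on the way to that ring? And how many honest answers does that question have? Every number from here on belongs to one and the same saddle point.

Start with the convention: unless something else is named, barriers are counted from the separated molecules and given in electronic energy, in the gas phase, at ωB97M-V/def2-TZVP//B3LYP-D3(BJ)/def2-SVP. On that basis you get a barrier that comes to 3.9 kcal/mol in electronic energy above the separated molecules at ωB97M-V/def2-TZVP//B3LYP-D3(BJ)/def2-SVP in the gas phase.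

Is that the number to quote? Include the zero-point energy and you have a barrier that comes to 5.3 kcal/mol in electronic energy with zero-point energy above the separated molecules at ωB97M-V/def2-TZVP//B3LYP-D3(BJ)/def2-SVP in the gas phase. Go on to enthalpy, and the calculation offers a barrier that comes to 4.9 kcal/mol in enthalpy above the separated molecules at ωB97M-V/def2-TZVP//B3LYP-D3(BJ)/def2-SVP in the gas phase. Now take the step to free energy: here you meet a barrier that comes to 17.1 kcal/mol in free energy (harmonic, 1 atm) above the separated molecules at ωB97M-V/def2-TZVP//B3LYP-D3(BJ)/def2-SVP in the gas phase.

What about the soft vibrations? The treatment of low modes after Grimme gives each vibration an entropy between that of a harmonic oscillator and that of a free rotor, the softer the vibration the closer to the rotor, while zero-point energy and enthalpy stay harmonic. With that treatment you reach a barrier that comes to 18.3 kcal/mol in free energy (low modes after Grimme, 1 atm) above the separated molecules at ωB97M-V/def2-TZVP//B3LYP-D3(BJ)/def2-SVP in the gas phase.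

One choice remains, the standard state. Change it, keeping the harmonic modes, and you have a barrier that comes to 15.2 kcal/mol in free energy (harmonic, 1 M) above the separated molecules at ωB97M-V/def2-TZVP//B3LYP-D3(BJ)/def2-SVP in the gas phase. Use the low modes after Grimme on that same standard state, and the calculation offers a barrier that comes to 16.4 kcal/mol in free energy (low modes after Grimme, 1 M) above the separated molecules at ωB97M-V/def2-TZVP//B3LYP-D3(BJ)/def2-SVP in the gas phase.

And where does the step lead?

The step has a reaction energy that comes to -60.4 kcal/mol in electronic energy between the minima at the two ends of the path at B3LYP-D3(BJ)/def2-SVP in the gas phase.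

The step shows a reaction energy that comes to -66.4 kcal/mol in electronic energy between the minima at the two ends of the path at ωB97M-V/def2-TZVP//B3LYP-D3(BJ)/def2-SVP in the gas phase.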